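Faced with `COC(=O)[c:1]1c(=O)o[cH:5][cH:7][cH:8]1.C[C:2](C=O)=[CH2:4]>>COC(=O)[C@@:1]12C(=O)O[C@@H:5]([CH:7]=[CH:8]1)[C@@:2](C)(C=O)[CH2:4]2`, the forecaster thought of the ring on the left as reluctant to react. As drawn, from left to right, this step is a Diels-Alder reaction of a 2-pyrone with an alkene. Partner A is `COC(=O)[c:1]1[cH:8][cH:7][cH:5]oc1=O`, which bears C1, C5, C7 and C8, and partner B is `[CH2:4]=[C:2](C)C=O`, which bears C2 and C4. Two bonds form, C1-C4 and C5-C2. In the product three two-atom bridges join C1 and C5: the lactone unit, the pair C7 and C8, and the pair C2 and C4. C1 carries the ester group, C5 carries the ring oxygen, C4 is an unsubstituted methylene end, and C2 carries a methyl group and a formyl group.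

The forecaster reasoned that the open methylene end C4 could come close to C1 despite the ester group there. The forecaster expected C2 to stay at a greater distance from C5 on account of its two groups and its quaternary carbon in the product. The forecaster judged the pairing of C5 with that carbon to be the weaker one. The C5-C2 distance should be clearly the longer of the two. The forecaster reasoned that electron-withdrawing groups on both partners gave only a moderate orbital match. That match and the approach at C2 should push the barrier up. One bond near closing distance and the other still long should put the transition state in the central region.

Now the energies. Unless something else is named, an energy here is an electronic energy at M06-2X/def2-TZVP on geometries from B3LYP-D3(BJ)/def2-SVP in the gas phase, and a barrier is counted from the separated molecules. The balance of the whole step stands at a reaction energy in electronic energy between the separate, relaxed molecules of the two sides at M06-2X/def2-TZVP//B3LYP-D3(BJ)/def2-SVP in the gas phase that comes to -22.4 kcal/mol. The path has a single stage. For the climb to the saddle point, the barrier in electronic energy above the separated molecules in the gas phase, always with the saddle point and the minima on both sides as optimised at B3LYP-D3(BJ)/def2-SVP, comes to 14.3 kcal/mol at B3LYP-D3(BJ)/def2-SVP, 27.4 kcal/mol at B3LYP/6-31G(d), 14.9 kcal/mol at B3LYP-D3(BJ)/6-31G(d), 19.0 kcal/mol at ωB97M-V/def2-TZVP and 19.1 kcal/mol at M06-2X/def2-TZVP. The blind forecast of 23.0 kcal/mol for the barrier in electronic energy above the separated molecules at M06-2X/def2-TZVP//B3LYP-D3(BJ)/def2-SVP in the gas phase was 3.9 kcal/mol too high. Pulling the two partners into their saddle-point shapes has its price, and the electronic distortion energy of partner B at B3LYP-D3(BJ)/def2-SVP in the gas phase, 16.3 kcal/mol, is smaller than that of partner A, 22.8 kcal/mol. Against that price stands an electronic interaction energy of -24.7 kcal/mol between the two distorted partners at the transition state at B3LYP-D3(BJ)/def2-SVP in the gas phase.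

Turning to the distances, the optimised saddle point has C1-C4 at 2.10 Å at the transition state. The forecast of 2.15 Å for C1-C4 was 0.05 Å too long, which counts as a hit. At the oxygen end of the ring the same structure has C5-C2 at 2.27 Å. The forecast of 2.50 Å for C5-C2 was 0.23 Å too long. The path ends with C1-C4 at 1.57 Å at the product end of the path and C5-C2 at 1.56 Å.

How far have the new bonds come? By bond order is meant the Wiberg bond order in the IAO basis, by charge the IAO charge, at B3LYP-D3(BJ)/def2-SVP. The saddle point carries a C1-C4 bond order of 0.46 at the transition state beside a C5-C2 bond order of 0.33. The ring of partner A shows a C8-C7 bond order of 1.53, a C1-C8 bond order of 1.26 and a C7-C5 bond order of 1.33. The old double bond of partner B shows a C4-C2 bond order of 1.35. Charge moves between the partners as well: partner A has given up 0.03 e of charge at the transition state, and partner B has taken up 0.03 e of charge at the transition state. C1-C4 has made 48% of its change in bond order at the transition state, and C5-C2 has made 35% of its change in bond order. On average the two forming bonds stand at 42% of their change in bond order. The blind forecast that the transition state would be central holds: this is a central transition state.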